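Student: How far along its path does the saddle point of this step lie, `CC(=O)[CH:9]=[N+:5]=[N-:6].NC(=O)[CH:1]=[CH2:7]>>CC(=O)[C@@H:9]1[N:5]=[N:6][C@H:1](C(N)=O)[CH2:7]1`, and where does that stand among steps of its kind?

Tutor: Two bonds have to be made, C9-C7 and N6-C1, and two bonds give up order, C9-N5 and C7-C1, each of which drops to a single bond. The step drawn here, read from left to right, is a 1,3-dipolar cycloaddition of a diazo compound to an alkene.

Take the molecules in turn. The diazo compound is `CC(=O)[CH:9]=[N+:5]=[N-:6]`, diazoacetone. Its three reacting atoms run in a chain: C9, N5, N6. C9 carries one hydrogen and an acetyl group, attached through the carbonyl carbon of that group. N5 is the middle atom of the chain and bears a formal positive charge as drawn. N6 is the terminal atom and bears a formal negative charge.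

The alkene is `NC(=O)[CH:1]=[CH2:7]`, acrylamide. Its double bond joins C1 and C7. C1 carries one hydrogen and a primary amide group, attached through the carbonyl carbon of that group. C7 is a methylene end and carries two hydrogens.

Now pair the ends. C9, the carbon of the diazo unit, joins the methylene end C7. N6, the terminal nitrogen, joins C1, the alkene carbon with the amide group.

That gives the product `CC(=O)[C@@H:9]1[N:5]=[N:6][C@H:1](C(N)=O)[CH2:7]1`. It is a ring of five atoms, and going round it you meet C9, N5, N6, C1 and C7. N5 and N6 are joined by a double bond as drawn, and the drawn formal charges are gone. C9 now holds N5, C7, the acetyl group and its hydrogen. C1 holds N6, C7, the amide group and its hydrogen. C7 is a methylene group in the ring, between the two carbons that bear the groups. Both C9 and C1 are drawn with a defined configuration.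

The acetyl and amide groups stay as drawn on both sides of the arrow, and every atom of the two reactants ends up in the product.

At the saddle point, the reacting atoms C9, N5, N6, C1 and C7 form a ring of five atoms.

Energies are electronic, at B3LYP-D3(BJ)/def2-SVP in the gas phase, counted from the complex of the two partners; how far a bond has come means the share made of its change in Wiberg bond order between the path's two ends. The step has a barrier of 15.1 kcal/mol and a reaction energy of -19.9 kcal/mol. The saddle point has C9-C7 at 2.12 Å (bond order 0.42) and N6-C1 at 2.32 Å (bond order 0.28). The 657 steps of its class, computed alike, have a median of 34% for how far the two forming bonds have come at the saddle point, and eight of ten lie between 27% and 39%; here it is 35% on the mean: this step lies inside that span. Of these steps the half with a reaction energy of -23.3 kcal/mol or under has its saddle points at a median of 32%, the other half at 37%: in this class the bonds have come less far at the saddle points of the more downhill steps; this step is of the less downhill half. Over 87 classes computed alike the classes' saddle points lie at a median of 27% in the most downhill third of the classes, by their median reaction energies (-107.9 kcal/mol to -31.5 kcal/mol), of 39% in the middle third and of 51% in the third at the uphill end (-9.5 kcal/mol to +39.7 kcal/mol); this step's class, at -23.3 kcal/mol, stands in the middle third; for related steps textbooks know this direction, the more downhill the earlier the saddle point, as the Hammond postulate. Within 7 points of the median of this step's class: there lie eight of ten or more of its steps, and so much a next step of the class has to allow for; less far the more downhill that next step is. For steps of this kind the more reliable ωB97M-V/def2-TZVP puts the reaction energy about 8 kcal/mol lower than B3LYP-D3(BJ)/def2-SVP does, which would make it about -28 kcal/mol for this step. At ωB97M-V/def2-TZVP the median reaction energy for this step's class would be about -31 kcal/mol in place of -23.3 kcal/mol.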